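Study note, starting from the drawing: `[C@@H]1(C[C@H](n2cc(C)c([nH]c2=O)=O)O[C@@H]1[C:8]#[CH:7])O.c1(ccc(cc1)C[N:2]=[N+:3]=[N-:1])F>>[n:2]1(Cc2ccc(F)cc2)[c:8]([C@H]2O[C@H](C[C@@H]2O)n2cc(c([nH]c2=O)=O)C)[cH:7][n:1][n:3]1`. On the left sits the substrate, a sugar ring with one ring oxygen, a hydroxyl group and a methyl-bearing six-membered ring bonded through a ring nitrogen. C8 is bonded to a sugar carbon that also carries the ring oxygen, and C7 is the terminal alkyne carbon with its one hydrogen. The fluorobenzyl azide has a chain of three nitrogens: N2 carries the methylene group of the benzyl unit, N3 in the middle has the formal plus charge, and N1 at the tip has the formal minus charge. On the right, C7-N1 and C8-N2 are new bonds, N2 keeps its benzyl group, and C8 keeps its sugar carbon. The product holds a new five-membered ring.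

In kind, the step is a cycloaddition of an azide to a terminal alkyne that gives the 1,5-triazole.

What can be said from the structures? The forecaster was given the structures, the bonds that change, the method and the questions, and no number. The forecaster reasoned that the triple bond would have nothing conjugated to it, and that polarisation would do little to reduce the barrier. The forecaster expected the cost of bending both the azide and the alkyne to dominate. The forecaster thought the two partners would gain energy in the gas phase through contact of the fluorobenzyl ring with the substrate's six-membered ring and hydrogens. Some of that gain should be lost at the ordered transition state. The forecaster expected contact between the benzyl group and the sugar at the forming C8-N2 bond to add a further penalty.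

For the geometry, N2 should be the more nucleophilic end of the azide, and the forecaster expected C8-N2 to be the shorter of the two new bonds. Contact between the two substituents should resist this, and the forecaster guessed C7-N1 to be slightly longer. The difference was expected to stay small.

A neural network potential named OrbMol v2 supplied both energies and geometries. The potential was fitted to ωB97M-V with def2-TZVPD. A small network trained on related steps at the potential's target DFT level corrected geometries and energies alike. Gas-phase electronic energy is meant, counted from the two partners' complex.

For the height of the step, the calculation arrives at a 21.2 kcal/mol barrier. The blind guess of 25.0 kcal/mol for the barrier lies 3.8 kcal/mol over the calculated value. The overall step comes with a reaction energy of -72.9 kcal/mol, between the two end minima. The start is one located arrangement of the partners, in one conformer, which need not be the lowest.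

Now the bonds. The charges and the Wiberg bond orders were taken from GFN2-xTB. For the new pair, the optimised structure shows C7-N1 with a bond order of 0.28 at the transition state and C8-N2 with a bond order of 0.24. The bonds of the alkyne and the azide appear as C7-C8 with a bond order of 2.58, N2-N3 with a bond order of 1.50 and N3-N1 with a bond order of 2.05.

Lengths next, with the product for scale: it has C7-N1 of length 1.36 Å at the end of the path and C8-N2 at 1.35 Å at the end of the path. The saddle point has C7-N1 at 2.14 Å. The forecast of 2.18 Å for C7-N1 is 0.04 Å longer than the calculated value. The other new bond stands at C8-N2 at 2.14 Å at the transition state. The guess of 2.12 Å for C8-N2 is 0.02 Å shorter than the calculated value.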